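A five-membered ring with two oxygens beside a carbonyl carbon: the forecaster thought of it as a comfortable ring that would give nothing away cheaply.

Let me lay the structures out for myself. The reactant is `O=[C:3]1O[CH2:8][CH2:2][O:9]1`. The products are `O=[C:3]1O[CH2:8]1` and `[O:9]=[CH2:2]`. I read off the changes. C3-C8 forms and closes a three-membered ring. C2-C8 breaks. C3-O9 breaks. C2 and O9 stay bonded and go into the small product with the carbon-oxygen double bond. The reacting atoms C3, C8, C2 and O9 make a ring of four atoms at the saddle point. That much is drawn.

Now the forecaster's reasoning. The forecaster argued that nothing in the groups would help this step. It reasoned that C3 would give up the support of one of its two neighbouring oxygens. It reasoned that C8 would win a bond to the carbonyl carbon only inside a very tight ring. The forecaster judged that the small carbonyl product would not pay for what is given up. From such a costly step it expected a late transition state, with the new bond expected to be already rather short and the old carbon-oxygen bond expected to be considerably stretched. The forecaster held that three bonds would have to reorganise at once with no stabilisation of charge in the gas phase, so it expected a very high barrier.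

I commit to that as the expectation and turn to the calculation. Geometry comes next. In the reactant the calculation gives a C2-C8 distance of 1.53 Å in the reactant as the data set optimised it and a C3-O9 distance of 1.35 Å. At the saddle point it gives lengths of 1.69 Å for C3-C8 and 2.20 Å for C2-C8 and 1.79 Å for C3-O9 at the transition state. On the product side the calculation gives a C3-C8 distance of 1.44 Å in the products as the data set optimised them together.

How far has each bond come? I need a measure: bond orders are Wiberg bond orders in the IAO basis and charges are IAO charges, at B3LYP-D3(BJ)/def2-SVP on the data set's geometries. At the saddle point the calculation gives a C3-C8 bond order of 0.50 at the transition state, a C2-C8 bond order of 0.28 and a C3-O9 bond order of 0.39. The bond that stays shows an O9-C2 bond order of 1.45. In shares of the change: C3-C8 has made 52% of its change in bond order, C2-C8 has made 72% of its change in bond order, and C3-O9 has made 63% of its change in bond order. For the two bonds at C8: at the transition state, C2-C8 is further along than C3-C8. As a mean: on average the three forming and breaking bonds stand at 62% of their change in bond order at the transition state. The calculation also gives a synchronicity of 0.92 at the transition state.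

A look at the charges. For C8 the calculation gives a charge of -0.06 e on C8 in the reactant as the data set optimised it and a charge of -0.23 e on C8 at the transition state. For C2 it gives a charge of -0.06 e on C2 in the reactant as the data set optimised it and a charge of 0.12 e on C2 at the transition state.

Now the energies, and a convention for them: unless something else is named, an energy here is an enthalpy at ωB97X-D3/def2-TZVP in the gas phase, and a barrier is counted from the reactant as the data set optimised it. The energies at ωB97X-D3/def2-TZVP are those of the data set of Grambow, Pattanaik and Green; the set checked that the motion of the imaginary mode fits the bonds that change and reports no path followed down from the saddle point; bond orders, charges and any energy named at B3LYP-D3(BJ)/def2-SVP are ours, on the data set's geometries. For the climb the calculation gives a barrier of 107.6 kcal/mol in enthalpy at ωB97X-D3/def2-TZVP in the gas phase (above the reactant as the data set optimised it). Between the two sides it gives a reaction energy of 52.0 kcal/mol in enthalpy at ωB97X-D3/def2-TZVP in the gas phase (between the two sides as the data set optimised them). For the way back it gives a 55.6 kcal/mol reverse barrier in enthalpy at ωB97X-D3/def2-TZVP in the gas phase (above the products as the data set optimised them together, as one complex).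

I go through the guesses one by one. On the height: the blind forecast of 88.0 kcal/mol for the barrier in enthalpy at ωB97X-D3/def2-TZVP in the gas phase (above the reactant as the data set optimised it) came out 19.6 kcal/mol too low. On the new bond: the blind forecast of 1.95 Å for C3-C8 at the transition state came out 0.26 Å too long. On the carbon-oxygen bond: the forecast of 1.95 Å for C3-O9 came out 0.16 Å too long. On the position of the saddle point: the blind forecast that the transition state would be late holds: the saddle point is late.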